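The bonds to be made and broken carry their atom labels in the step as drawn, `FC(F)(F)c1ccc(-[c:4]2[n:11][n:7][cH:5][n:1][n:2]2)cc1.CO[C:3]#[CH:6]>>CO[C:3]1=[CH:6][C@@H:5]2[N:7]=[N:11][C@@:4]1(c1ccc(C(F)(F)F)cc1)[N:2]=[N:1]2`.

The step drawn here, read from left to right, is a Diels-Alder reaction of an azine with an alkyne.

C4-C3 and C5-C6 are the new bonds on the product side, and no connection between two atoms is gone from it. One reactant is a six-membered ring of four nitrogens and two carbons. Its atoms run C4, N11, N7, C5, N1, N2. C4 carries a phenyl ring, which has a trifluoromethyl group para to C4, and C5 carries a hydrogen. The other reactant is methoxyacetylene: C3 carries the methoxy group through its oxygen, C6 carries a hydrogen, and the two carbons share a triple bond. C3 joins C4, the ring carbon with the aryl group, and C6 joins C5, the ring carbon with the hydrogen. C3-C6 is a double bond in the product. The product is bicyclic: C4 and C5 are its bridgeheads, and three bridges of two atoms each run between them. One bridge is C3-C6. The other two are N11-N7 and N2-N1, and each of these rises to a double bond. C4-N2 and C4-N11 each drops to a single bond, as do N1-C5 and N7-C5.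

One set of geometries, optimised at B3LYP-D3(BJ)/def2-SVP, serves both levels; each reaction energy is taken between the separate, relaxed molecules of the two sides; the comparison is of electronic energies in the gas phase. From M06-2X/def2-TZVP to ωB97M-V/def2-TZVP this step's reaction energy goes from -41.9 kcal/mol to -46.3 kcal/mol, a shift of -4.4 kcal/mol. Over 182 counted steps of this class, the shift has its median at -3.1 kcal/mol; -4.0 kcal/mol to -2.2 kcal/mol holds eight of ten; this step is among those counted and lies under that span. Given a further step of the class, the class's rule gives that step's reaction energy at ωB97M-V/def2-TZVP as the one at M06-2X/def2-TZVP less 3.1 kcal/mol, give or take 0.9 kcal/mol, as far as that span reaches from the median; what the margin covers is the shift's spread among the counted steps, not the error of either level. On this step: -41.9 kcal/mol less 3.1 kcal/mol gives -45.0 kcal/mol; the calculation at ωB97M-V/def2-TZVP has -46.3 kcal/mol; the two values lie 1.3 kcal/mol apart, outside the margin; the rule aside, 4.4 kcal/mol separates the value at M06-2X/def2-TZVP from the value at ωB97M-V/def2-TZVP.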